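The problem as it is set: the amide `C=C[C@H](C)C(N)=O` fragments in a single step into two molecules, `C=[CH:2][C@H:4](C)[C:5](=[O:3])[NH2:8]>>C[CH:4]=[C:5]=[O:3].C=[CH:2][NH2:8]`. How high is the barrier of this step, and what is its reaction energy? As to the convention, what follows is electronic energy at B3LYP-D3/TZVP in the gas phase wherever nothing else is named, with each barrier counted from the reactant as the data set optimised it on its own. The energies are the RGD1 data set's own, at B3LYP-D3/TZVP; the set assigned the saddle point to this reaction with a trained classifier and reports no path followed from it at a DFT level; bond orders and charges are ours, at B3LYP-D3(BJ)/def2-SVP on the data set's geometries.

The solution begins with the drawn structures. In the reactant, C4 carries a methyl group, the vinyl carbon C2 and the carbonyl carbon C5, and C5 carries O3 and the amino nitrogen N8. On the product side, C4, C5 and O3 make up one molecule, `C[CH:4]=[C:5]=[O:3]`, and C2 with N8 belongs to the other, `C=[CH:2][NH2:8]`. Three bonds are therefore made or unmade between the two pictures. The bond N8-C2 forms. The bond C4-C2 breaks. The bond C5-N8 breaks. In addition, C4-C5 rises to a double bond. The atoms C2, C4, C5 and N8 are the corners of a ring of four atoms at the saddle point, so the amino group is handed from C5 to C2 within that ring.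

What kind of barrier goes with such a ring? The forecaster reasoned that a four-centre reorganisation is electronically unfavourable. It reasoned that the nitrogen lone pair is still held in conjugation with the carbonyl group and that this conjugation has to be given up. The forecaster argued that the loss of a carbon-carbon single bond and the formation of a high-energy product should push the barrier up further. The methyl group on C4 and the new amino-alkene were expected to give only slight relief. For this step the calculation gives a 95.9 kcal/mol barrier in electronic energy at B3LYP-D3/TZVP in the gas phase (above the reactant as the data set optimised it on its own). On that height, the blind forecast of 65.0 kcal/mol for the barrier in electronic energy at B3LYP-D3/TZVP in the gas phase (above the reactant as the data set optimised it on its own) came out 30.9 kcal/mol too low.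

The second quantity asked for compares the two sides. The calculation gives a reaction energy of 39.3 kcal/mol in electronic energy at B3LYP-D3/TZVP in the gas phase (between the molecules of the two sides, each as the data set optimised it on its own). For the back reaction of the two fragments it gives a reverse barrier of 56.6 kcal/mol in electronic energy at B3LYP-D3/TZVP in the gas phase (above the separate products, each as the data set optimised it on its own).

How does the ring look at the saddle point? The forecaster expected C5-N8 to be stretched but still held, since it thought that the carbonyl group keeps some conjugation with nitrogen. It reasoned that N8-C2 should be the longer of the two nitrogen contacts, because it pictured C2 as a doubly bonded carbon reluctant to accept nitrogen. The optimised geometry has 1.66 Å for N8-C2 and 1.94 Å for C4-C2 and 1.57 Å for C5-N8 at the transition state. On the forming bond, the forecast of 2.05 Å for N8-C2 came out 0.39 Å too long. On the breaking amide bond, the forecast of 1.95 Å for C5-N8 came out 0.38 Å too long.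

How far has each bond come? For the quantities that answer this, the charges are IAO charges and the bond orders are of Wiberg's kind, in the IAO basis, at B3LYP-D3(BJ)/def2-SVP on the data set's geometries. On the two bonds to nitrogen: N8-C2 stands at 60% of its change in bond order at the transition state, and C5-N8 stands at 37% of its change in bond order. For the carbon-carbon bond, C4-C2 stands at 49% of its change in bond order. Over the set, the three forming and breaking bonds have made 48% of their change in bond order on average, and this is a central transition state. The backbone of the future cumulated fragment shows a C4-C5 bond order of 1.16 at the transition state and a C5-O3 bond order of 1.85. The charges across the ring come out as a charge of -0.26 e on C4, a charge of 0.43 e on C5 and a charge of -0.35 e on N8.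

Answer: a barrier of 95.9 kcal/mol in electronic energy at B3LYP-D3/TZVP in the gas phase (above the reactant as the data set optimised it on its own); a reaction energy of 39.3 kcal/mol in electronic energy at B3LYP-D3/TZVP in the gas phase (between the molecules of the two sides, each as the data set optimised it on its own).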